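I start with the drawing. `CO/[CH:4]=[C:9](C)/[CH:8]=[CH:5]\[CH3:3]>>CO[CH2:4]/[C:9](C)=[CH:8]\[CH:5]=[CH2:3]`. C4 carries a methoxy group. C9, next to it, carries a methyl group. C3 is a methyl carbon on C5, and H3 is one of its hydrogens. C5 and C8 carry one hydrogen each. The chain runs C3, C5, C8, C9, C4. On the right side of the arrow the former H3 sits on C4, beside the methoxy group. So H3-C3 breaks and H3-C4 forms. C3-C5 rises to a double bond, and C8-C9 rises to a double bond. C5-C8 drops to a single bond, and C9-C4 drops to a single bond. H3 goes from one end of the chain to the other.

The step drawn here, read from left to right, is a [1,5]-sigmatropic hydrogen shift.

Before I touch a number, I take the forecaster's reasoning. The forecaster pictured H3 bridging C3 and C4 in a cyclic arrangement. It reasoned that the pi system would reorganize in concert. The forecaster expected the two bonds to H3 to change together. It expected a single stage, with no intermediate. The two ends of the path should stand close in energy, so the transition state should be central. The forecaster reasoned that the methoxy group on C4 would trim the barrier expected for a bare chain.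

Now I walk the path. What follows is electronic energy at B3LYP-D3(BJ)/def2-SVP in the gas phase, with each barrier counted from the minimum at the reactant end of the path, wherever nothing else is named. By bond order is meant the Wiberg bond order in the IAO basis, by charge the IAO charge.

I look at H3, with C3 on one side and C4 on the other. Once 3% of the stretch of the path in which the bonds change lies behind, the electronic energy at B3LYP-D3(BJ)/def2-SVP in the gas phase has come to 15.0 kcal/mol above the minimum at the reactant end of the path; H3-C4 measures 2.03 Å (bond order 0.05), H3-C3 measures 1.11 Å (0.90).

Where does the transition state lie? The transition state comes at 50% of the stretch of the path in which the bonds change.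

I want its height next. In the calculation the saddle point carries a barrier that comes to 37.9 kcal/mol in electronic energy above the minimum at the reactant end of the path at ωB97M-V/def2-TZVP//B3LYP-D3(BJ)/def2-SVP in the gas phase. Beside it stands a barrier that comes to 34.3 kcal/mol in electronic energy above the minimum at the reactant end of the path at B3LYP-D3(BJ)/def2-SVP in the gas phase. The blind forecast of 32.0 kcal/mol for the barrier in electronic energy above the minimum at the reactant end of the path at B3LYP-D3(BJ)/def2-SVP in the gas phase came out 2.3 kcal/mol too low.

How far along are the two bonds to H3 at that saddle point? The blind forecast that the transition state would be central holds: at the transition state the two forming and breaking bonds stand, on average, at 51% of their change in bond order; under 40% counts as early and over 60% as late, so it is central; the per cent of the stretch measures something else, the place on the way.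

Does one of H3-C3 and H3-C4 run ahead of the other? The blind forecast that the two bonds would change together along the path holds: along the path H3-C3 and H3-C4 change together.

Now the shape of the path. The forecast that the path would run in one stage holds: along the path the bonds change in one stage.

Past the saddle point I look at H3 again, this time close to C4. Once 73% of the stretch of the path in which the bonds change lies behind, the electronic energy at B3LYP-D3(BJ)/def2-SVP in the gas phase has come to 25.1 kcal/mol above the minimum at the reactant end of the path; H3-C4 measures 1.15 Å (bond order 0.79), H3-C3 measures 1.79 Å (0.13).

From the point at 73% of that stretch the energy has 19.0 kcal/mol yet to fall to the minimum at the product end of the path. The calculation gives a reaction energy of 6.1 kcal/mol in electronic energy between the minima at the two ends of the path at B3LYP-D3(BJ)/def2-SVP in the gas phase.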